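Look at the drawing, `O=CNC[CH:2]([OH:6])[CH:5]=[O:4]>>O=CNC[C:2](=[O:6])[CH2:5][OH:4]`, and start with the groups: C2 bears the hydroxyl group O6-H6 and the hydrogen H2, and right beside it stands C5, the aldehyde carbon with its double bond to O4. Sorted by what happens to the bonds, this step stands with steps that start from one molecule, from two public data sets, recomputed alike, in which likewise a carbon-hydrogen bond forms, a hydrogen-oxygen bond forms, a carbon-hydrogen bond breaks, a hydrogen-oxygen bond breaks, a carbon-oxygen single bond becomes a double bond and a carbon-oxygen double bond becomes a single bond. The class takes in which changing bonds share an atom and leaves out all else in a structure; in size the members go up to 10 non-hydrogen atoms. What kind of molecule is this? The reactant is an alpha-hydroxy aldehyde: C5 carries one further hydrogen beside its oxygen O4, and C2 is also joined to a methylene group whose other neighbour is the nitrogen of a formamide. Which hydrogen goes where? H2 travels from carbon to carbon: C2-H2 breaks and C5-H2 forms. H6 travels from oxygen to oxygen: O6-H6 breaks and O4-H6 forms. And the two carbon-oxygen bonds? C2-O6 rises to a double bond, and C5-O4 drops to a single bond. At the saddle point the reacting atoms C2, H2, C5, O4, H6 and O6 form a ring of six atoms. What is new in the product? C2 is now a ketone carbon, and C5 bears two hydrogens and the hydroxyl group O4-H6. Electronic energies in the gas phase, barriers from the minimum at the reactant end of the path; both levels on geometries from B3LYP-D3(BJ)/def2-SVP. From B3LYP/def2-SVP to B3LYP-D3(BJ)/def2-SVP this step's barrier goes from 41.2 kcal/mol to 40.9 kcal/mol: by -0.3 kcal/mol. The 80 steps of its class computed alike show -0.5 kcal/mol in the median for that change, eight of ten between -1.2 kcal/mol and +0.1 kcal/mol: this step lies inside that span. The class's median move is small, -0.5 kcal/mol, so it is the allowance that counts; what carries over to a next step computed alike is the barrier at B3LYP/def2-SVP plus the class's median, with an allowance of 0.7 kcal/mol, as an estimate of the barrier at B3LYP-D3(BJ)/def2-SVP: it held in eight of ten or more of these steps. Left as it stands, this step's 41.2 kcal/mol at B3LYP/def2-SVP lies 0.3 kcal/mol from its barrier at B3LYP-D3(BJ)/def2-SVP; with the median added the sum reads 40.7 kcal/mol and misses by 0.2 kcal/mol: within the allowance. This step belongs to the 80 steps counted.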